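For the step `[C@@H]1([CH2:1]OC(=O)c2c(O)c(CO)c(cc21)OC)O.c1c2c(C(=O)[N:6]([O:8])C2=O)ccc1>>c12c(cc(OC)c(c1O)CO)[C@H]([CH:1]OC2=O)O.C1(c2c(C(=O)[N:6]1[OH:8])cccc2)=O`, how high is the barrier, and how long are H1-O8 and C1-H1 at the transition state?

The forecaster thought that O8 of the phthalimide oxyl would act as an electrophilic oxygen radical, and that it would take H1 from C1. It reasoned that the new bond from O8 to H1 would be rather weak for its kind, and that this radical would remove hydrogen only moderately well. The forecaster was shown the drawings, the bonds that change, the method and the questions, but no number.

The forecaster judged that the ester oxygen next to C1 should weaken C1-H1 somewhat through its lone pair. It argued that this lone pair would be partly delocalised into the carbonyl group, and that its help should be much weaker than in an ether. The forecaster expected no benzylic help at C1 and little from the neighbouring carbon with its hydroxyl group. It concluded that the step should cost some energy.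

The forecaster expected polar effects to work against the step too. It reasoned that partial positive charge would gather on C1, and that the acyloxy group would tolerate this less well than a simple alkoxy group. The hydroxyl group on the next carbon should add slightly to this penalty. The forecaster expected a small further cost, since contacts between the two partners would be partly given up.

It reasoned that a step costing energy should have a transition state somewhat like the products, with H1 past the midpoint. The forecaster pictured C1-H1 as stretched and H1-O8 as short there.

Now the calculation.

The reaction is a hydrogen atom transfer to the phthalimide N-oxyl radical.

Energies are gas-phase electronic energy, counted from the complex of the two partners.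

OrbMol v2 (a neural network potential) yielded structures and energies. The potential was fitted to ωB97M-V/def2-TZVPD. A small network taught on like steps at the potential's target DFT level adjusted the electronic energies and left the geometries unchanged.

This step carries a 20.5 kcal/mol reaction energy, between the minima at either end, where the products stay together as one complex. Its climb to the transition state comes to an activation barrier of 32.4 kcal/mol, and the blind forecast of 17.0 kcal/mol for the barrier turned out 15.4 kcal/mol too low. One conformer and arrangement of the partners was followed, and a lower one may exist.

In the oxyl part, three pictures show an N6-O8 separation of 1.25 Å at the reactant end of the path, N6-O8 measuring 1.33 Å at the saddle and N6-O8 measuring 1.36 Å at the path's end.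

The carbon side of the transfer comes next, with C1-H1 measuring 1.09 Å in the path's first minimum. The saddle point has C1-H1 at 1.35 Å in the transition state, and the guess of 1.32 Å for C1-H1 turned out 0.03 Å too short.

On the oxygen side, the product carries H1-O8 of length 0.97 Å at the end of the path. The transition state has an H1-O8 separation of 1.19 Å at the transition state, and the forecast of 1.18 Å for H1-O8 ended up 0.01 Å too short. The electronic energies include no zero-point energy, while a hydrogen moves in this step.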